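Student: What happens, bond by bond, in `C1CC([C:1](C2CCC2)=[O+:8][O-:7])C1.[OH2:6]>>C1CC([C:1](C2CCC2)([O:8][OH:7])[OH:6])C1`?

Tutor: Start with the drawing. The left-hand molecule holds two four-membered carbon rings. These rings are attached to C1, and C1 is also doubly bonded to O8. O8 carries a formal positive charge and is joined to O7, which carries a formal negative charge. On the other side of the plus sign stands a water molecule, where O6 holds H6 and one further hydrogen. The step drawn here, read from left to right, is an addition of the O-H bond of a single water or alcohol molecule across a carbonyl oxide, computed in the gas phase. Partner A is `[O-:7][O+:8]=[C:1](C1CCC1)C1CCC1`, which bears C1, O7 and O8, and partner B is `[OH2:6]`, which bears H6 and O6.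

Now compare the two sides. C1-O6 forms, O7-H6 forms and O6-H6 breaks, while C1-O8 drops to a single bond. That leaves C1 bearing both rings, a hydroxyl group and a peroxide chain. Does all of this happen over one saddle point? And what does the structure look like there?

The path has a single stage. The saddle point shows 2.02 Å for C1-O6 and 1.40 Å for O7-H6 and 1.10 Å for O6-H6 at the transition state. How far has each bond come at that geometry? To answer this, we need a measure: the bond orders are of Wiberg's kind, in the IAO basis and the charges are IAO charges, at B3LYP-D3(BJ)/def2-SVP. The three forming and breaking bonds have made 28% of their change in bond order on average at the transition state, and this is an early transition state. What about the two bonds to H6? Along the path O7-H6 and O6-H6 change together, and O7-H6 and O6-H6 are about equally far along at the transition state. Which motion carries the atoms across? The saddle point has a single imaginary frequency of 521i cm-1, and O7-H6 makes up 62% of the stretching of the three forming and breaking bonds in the imaginary mode.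

Which pairing of filled and empty orbitals lies closer in energy? The gap from the HOMO of partner A to the LUMO of partner B at B3LYP-D3(BJ)/def2-SVP, 7.0 eV, is larger than the gap from the HOMO of partner B to the LUMO of partner A at B3LYP-D3(BJ)/def2-SVP, 6.4 eV.

Now we turn to energies, and the level here is ωB97M-V/def2-TZVP//B3LYP-D3(BJ)/def2-SVP in the gas phase and the kind of energy electronic energy with zero-point energy, save where another is named; a barrier is measured from the separated molecules. What does it cost to bend each partner into shape? The electronic distortion energy of partner A at B3LYP-D3(BJ)/def2-SVP in the gas phase, 18.1 kcal/mol, is larger than that of partner B, 8.5 kcal/mol. Once bent, the two partners attract each other, with an electronic interaction energy of -33.2 kcal/mol between the two distorted partners at the transition state at B3LYP-D3(BJ)/def2-SVP in the gas phase.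

How high is the climb? The step has a barrier of 0.4 kcal/mol above the separated molecules, in electronic energy with zero-point energy at ωB97M-V/def2-TZVP//B3LYP-D3(BJ)/def2-SVP in the gas phase. A second figure for the same saddle point is a barrier of 8.3 kcal/mol above the complex of the two partners, in electronic energy with zero-point energy at ωB97M-V/def2-TZVP//B3LYP-D3(BJ)/def2-SVP in the gas phase. And where does the step end? It arrives at `OOC(O)(C1CCC1)C1CCC1`, with a reaction energy of -38.4 kcal/mol between the separate, relaxed molecules of the two sides, in electronic energy with zero-point energy at ωB97M-V/def2-TZVP//B3LYP-D3(BJ)/def2-SVP in the gas phase.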